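`CC[C:7](=[O:1])/[C:9](C)=[C:3](/C)[O:8][C:6](C)=O>>CC/[C:7]([O:1][C:6](C)=O)=[C:9](\C)[C:3](C)=[O:8]`

`CC[C:7](=[O:1])/[C:9](C(F)(F)F)=[C:3](/C)[O:8][C:6](C)=O>>CC/[C:7]([O:1][C:6](C)=O)=[C:9](\C(F)(F)F)[C:3](C)=[O:8]`

The two reactions drawn here belong to one class: read from left to right, each is a 1,5-shift of an acyl group between the two oxygens of an enol ester of a 1,3-dicarbonyl compound.

Same in both members: an ethyl ketone at C7, with O1 as its carbonyl oxygen, joined through C9 to C3, and C9-C3 is drawn as the carbon-carbon double bond. C3 carries a methyl group and O8, and O8 is bonded to C6, the carbonyl carbon of an acetyl group. Each reactant is therefore an enol acetate with a ketone on the other alkene carbon. Worth keeping in mind: the chain O1, C7, C9, C3, O8 links the two oxygens.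

For the methyl member and the trifluoromethyl member alike, O1-C6 forms and O8-C6 breaks, which hands the acetyl group from O8 to O1. Along the chain, C7-C9 rises to a double bond, C3-O8 rises to a double bond, O1-C7 drops to a single bond and C9-C3 drops to a single bond.

The one group that differs stands on C9: a methyl group in the methyl member, a trifluoromethyl group in the trifluoromethyl member. C9 is the middle atom of the chain, two bonds from O1 and two bonds from O8. It is neither end of O1-C6 nor of O8-C6, and its neighbours in the chain are C7 and C3.

Each product is again an enol acetate, now with the acetyl group on O1. C7 carries the ethyl group and O1, and C3 carries its methyl group and O8 as the carbonyl of a methyl ketone.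

The geometries come from B3LYP-D3(BJ)/def2-SVP for both levels; the two barriers have one kind of zero: the reactant at its lowest located minimum; which barrier is the lower is said only for gaps over 1.0 kcal/mol; every barrier below is an electronic energy in the gas phase.

The methyl member comes to a barrier of 16.5 kcal/mol at M06-2X/def2-TZVP, the trifluoromethyl member to one of 13.8 kcal/mol; the trifluoromethyl member's is the lower by 2.7 kcal/mol.

For the methyl member the barrier at ωB97M-V/def2-TZVP is 14.4 kcal/mol, for the trifluoromethyl member it is 11.7 kcal/mol; the gap is 2.7 kcal/mol, and the lower barrier is the trifluoromethyl member's.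

The methyl member's barrier moves by -2.1 kcal/mol from M06-2X/def2-TZVP to ωB97M-V/def2-TZVP, the trifluoromethyl member's by -2.1 kcal/mol; the gap, the trifluoromethyl member's barrier less the methyl member's, stays at -2.7 kcal/mol: no move, to the tenth.

For the 311 pairs counted in this class, which 235 reactions make up, a barrier's move has a median size of 2.3 kcal/mol, a gap's move one of 0.2 kcal/mol, and eight of ten gaps move by no more than 0.4 kcal/mol; the order that is called at M06-2X/def2-TZVP, in 170 pairs, stands at ωB97M-V/def2-TZVP in 158, is turned round in none and is too close to call in 12; this pair is one of those counted.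

Where a further pair of the class comes in, carry the gap over from M06-2X/def2-TZVP to ωB97M-V/def2-TZVP unchanged and allow 0.4 kcal/mol, which covers eight cases of ten; against a gap's 0.2 kcal/mol, a barrier's own median move is 2.3 kcal/mol: twice as much or more; the 0.4 kcal/mol comes from the spread of the gaps' moves and holds nothing of the error of either level.

This pair's gap moves by 0.0 kcal/mol, within the 0.4 kcal/mol that eight of ten keep; the order of the two holds, with the trifluoromethyl member the lower at M06-2X/def2-TZVP as at ωB97M-V/def2-TZVP.

How often such an estimate holds was counted on some computed cases of the class; for further cases it may hold less often.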